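`[H]/N=[C:4](/N)[CH2:9][O:1][CH:7]=O`

C4-C7 is the bond you have to form. C9-C4 and C7-O1 are the bonds you have to break, in this reaction: `[H]/N=[C:4](/N)[CH2:9][O:1][CH:7]=O>>[O:1]=[CH2:9].[H]/N=[C:4](/N)[CH:7]=O`. A class here gathers steps in which the same bonds change; in this step a carbon-carbon bond forms, a carbon-carbon bond breaks, a carbon-oxygen bond breaks and a carbon-oxygen single bond becomes a double bond; its fellow members are steps that start from one molecule, from two public data sets, recomputed here. The sorting looks at the changing bonds and at which of them share an atom, at nothing beyond in the molecule; the members hold up to 10 non-hydrogen atoms. What is the reactant? It is a formate ester with an amidine carbon on its alkyl side. O1 links the formyl carbon C7, which bears a hydrogen and a carbonyl oxygen, to the methylene carbon C9. C9 carries two hydrogens and is joined to C4. Where do the two nitrogens stand? Both sit on C4: one is an imine nitrogen with its own hydrogen, the other an amino group. How far apart are the two carbons that have to meet? In the reactant, C4 and C7 share no bond, and C9 and O1 stand between them along the chain. What happens to this chain? C4-C7 forms, C9-C4 breaks, C7-O1 breaks, and C9-O1 rises to a double bond. At the saddle point the reacting atoms C4, C9, O1 and C7 form a ring of four atoms. What do you get from the one molecule? You get two: formaldehyde, made of C9 and O1, and a molecule in which C4 now bears the formyl carbon C7. Electronic energies in the gas phase, barriers from the minimum at the reactant end of the path; both levels on geometries from B3LYP-D3(BJ)/def2-SVP. At B3LYP/def2-SVP this step's barrier is 86.5 kcal/mol, at B3LYP-D3(BJ)/def2-SVP 85.9 kcal/mol: a move by -0.6 kcal/mol. In its class, 107 steps computed alike, the same change comes to -1.2 kcal/mol in the median and to between -2.2 kcal/mol and -0.3 kcal/mol in eight of ten: this step lies inside that span. Take the barrier at B3LYP/def2-SVP of a next step computed alike and add the median of its class; the barrier at B3LYP-D3(BJ)/def2-SVP should lie within 1.0 kcal/mol of that: in the class itself that held for eight of ten or more of the steps. Taken as it is, this step's barrier at B3LYP/def2-SVP misses the one at B3LYP-D3(BJ)/def2-SVP by 0.6 kcal/mol; with the median added the sum reads 85.3 kcal/mol and misses by 0.6 kcal/mol: within the allowance. The 107 steps counted include this step.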